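If one set of atoms can reach one product through two shapes of ring, how much does the shape alone decide the height of the barrier?

Here is the reaction to keep in front of you: `COc1cccc([C:9]([S:1][CH2:4][CH:6]=[CH2:2])=[CH2:7])c1>>COc1cccc([C:9](=[S:1])[CH2:7][CH2:2][CH:6]=[CH2:4])c1`. Look at the reactant on its own, `COc1cccc([C:9]([S:1][CH2:4][CH:6]=[CH2:2])=[CH2:7])c1`. Where is the sulfur? S1 is bonded to two carbons, C9 and C4. C9 also carries the benzene ring with its methoxy group, and it has a double bond to C7. C4 is a methylene carbon joined to C6, and C6 has a double bond to the terminal carbon C2. Now walk along the chain: C7, C9, S1, C4, C6, C2. That makes six atoms, with a double bond at each end and S1-C4 at the centre.

What has to happen? Bring the two ends of the chain into contact. C7-C2 forms, and S1-C4 breaks. That is one new bond and one lost bond. The double bonds move as well: C9-S1 rises to a double bond, C4-C6 rises to a double bond, C7-C9 drops to a single bond, and C6-C2 drops to a single bond. What do you get? The product is `[CH2:4]=[CH:6][CH2:2][CH2:7][C:9](=[S:1])c1cccc(OC)c1`, with sulfur double-bonded to C9, then C9 joined to C7, C7 to C2, C2 to C6, and a terminal double bond between C6 and C4. The benzene ring with its methoxy group is drawn alike at both ends.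

So where is the fork? Both paths make and break these very bonds, from one reactant to one product. They go by two names, chair and boat. On the chair path the six atoms of the ring at the saddle point lie roughly as in the chair form of cyclohexane; on the boat path, roughly as in the boat form.

Three questions stay open. How high is each saddle point? How evenly do the two bonds change at each? And what charge does S1 carry at each?

For the energies from here on, unless the sentence names something else, read every energy as electronic energy at ωB97M-V/def2-TZVP on geometries from B3LYP-D3(BJ)/def2-SVP in the gas phase and every barrier as measured from the reactant at its lowest located minimum. Do the two paths end at one level? The reaction energy in electronic energy between the reactant and the product, each at its lowest located minimum at ωB97M-V/def2-TZVP//B3LYP-D3(BJ)/def2-SVP in the gas phase on the chair path, -2.4 kcal/mol, and that on the boat path, -2.4 kcal/mol, are about the same. For what comes next, the charges are IAO charges and the bond orders are of Wiberg's kind, in the IAO basis, at B3LYP-D3(BJ)/def2-SVP. Where on the path do the two saddle points stand? The transition state is central in both paths.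

Now the question you came for: how high is each saddle point? From the chair path to the boat path the barrier in electronic energy above the reactant at its lowest located minimum at ωB97M-V/def2-TZVP//B3LYP-D3(BJ)/def2-SVP in the gas phase goes up by 6.2 kcal/mol, from 26.0 kcal/mol to 32.2 kcal/mol. At the fork we set out, the chair path is favoured over the boat path, of the paths computed.

What sets the two saddle points apart? Start with what they share: the two paths are about the same in the mean share of their change in bond order that the two forming and breaking bonds have made, the charge on C7, the charge on C4 and the charge on C2, all at the transition state. Give your attention to the rest. Take the chair path by itself, where the bond that breaks and the bond that forms can be compared directly: S1-C4 and C7-C2 are about equally far along at the chair transition state. Now set the two paths side by side and ask how even the change is: the synchronicity at the chair transition state, 0.98, is larger than that at the boat transition state, 0.83.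

And the sulfur? S1 is the atom that parts from C4. In the calculation, the charge on S1 at the boat transition state, -0.07 e, is more negative than that at the chair transition state, -0.03 e.

Another pair of barriers remains for you to set beside the first: the barrier in electronic energy above the reactant at its lowest located minimum at B3LYP-D3(BJ)/def2-SVP in the gas phase on the boat path, 24.3 kcal/mol, is higher than that on the chair path, 19.3 kcal/mol.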